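`C/[N:8]=[CH:1]/[CH:3]=[CH:9]\[O:7][C:4](=O)c1cc(F)cc(F)c1`

The methyl group on N8, the single hydrogens on C1, C3 and C9, and the acyl group on O7 can all be read straight off the drawing: `C/[N:8]=[CH:1]/[CH:3]=[CH:9]\[O:7][C:4](=O)c1cc(F)cc(F)c1>>C[N:8](/[CH:1]=[CH:3]\[CH:9]=[O:7])[C:4](=O)c1cc(F)cc(F)c1`. The step drawn here, read from left to right, is a 1,5-shift of an acyl group from oxygen to nitrogen.

The reactant holds an open chain of five atoms, N8, C1, C3, C9 and O7, and its only ring is the aryl ring of the acyl group. N8 is the nitrogen of an imine: it carries the methyl group and has a double bond to C1. C1 is joined by a single bond to C3, and C3 has a double bond to C9. That C3-C9 double bond is drawn cis, with C1 and O7 on the same side of it. C9 is joined by a single bond to O7, the oxygen of an enol ester. O7 is also bonded to C4, a carbonyl carbon whose other substituent is a phenyl ring with two fluorines, both meta to the ring carbon bonded to C4.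

At C4, O7-C4 breaks and N8-C4 forms. C4 keeps its carbonyl oxygen and its aryl ring. Along the chain, N8-C1 drops to a single bond, C1-C3 rises to a double bond, C3-C9 drops to a single bond, and C9-O7 rises to a double bond. The product is `C[N:8](/[CH:1]=[CH:3]\[CH:9]=[O:7])[C:4](=O)c1cc(F)cc(F)c1`. New in it are an amide at N8, which now bears the methyl group, the acyl group and C1 through three single bonds, and an aldehyde at C9. Its C1-C3 double bond is drawn cis, with N8 and C9 on the same side.

Both barriers are electronic energies in the gas phase, counted from the reactant at its lowest located minimum, on geometries from B3LYP-D3(BJ)/def2-SVP. This step's barrier reads 11.7 kcal/mol at B3LYP-D3(BJ)/def2-SVP and 13.8 kcal/mol at B3LYP-D3(BJ)/def2-TZVP, a move by +2.1 kcal/mol. In its class, 96 steps computed alike, the same change comes to +1.9 kcal/mol in the median and to between +0.8 kcal/mol and +2.5 kcal/mol in eight of ten: this step lies inside that span. For a next step of this class computed alike: add the class's median to the barrier at B3LYP-D3(BJ)/def2-SVP and allow for 1.1 kcal/mol: in eight of ten or more of these steps the sum lay that near the barrier at B3LYP-D3(BJ)/def2-TZVP. This step's own sum, 13.6 kcal/mol, misses its barrier at B3LYP-D3(BJ)/def2-TZVP by 0.2 kcal/mol: within the allowance; with nothing added the two barriers lie 2.1 kcal/mol apart; this step is itself among the 96 steps counted.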